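`[CH:7]#[N+:9][CH2-:2].COC(=O)c1ccc([C:1]#[CH:5])cc1`

Two bonds have to be made, C7-C1 and C2-C5, and the drawn reaction breaks none: `[CH:7]#[N+:9][CH2-:2].COC(=O)c1ccc([C:1]#[CH:5])cc1>>COC(=O)c1ccc([C:1]2=[CH:5][CH2:2][N:9]=[CH:7]2)cc1`. The step drawn here, read from left to right, is a 1,3-dipolar cycloaddition of a nitrile ylide to an alkyne. The ylide is a chain of three heavy atoms. C7 is a terminal carbon that carries one hydrogen and is joined by a triple bond to N9. N9 bears the formal positive charge and is bonded to C2, a methylene end with the formal negative charge. The alkyne is terminal. C5 carries one hydrogen, and C1 carries a benzene ring, which has a methyl ester group at the ring position opposite the one bonded to C1. The drawing pairs the ends of the two molecules: the ylide carbon C7 with the aryl-bearing alkyne carbon C1, and the methylene carbon C2 with the hydrogen-bearing alkyne carbon C5. New in the product is a five-membered ring of C1, C5, C2, N9 and C7, with no formal charge on any of its atoms. Within that ring C1-C5 is a double bond, and C7 and N9 are joined by a double bond. C1 bears the aryl ring, C5 and C7 bear one hydrogen each, and C2 bears two. In this class two molecules meet at the saddle point; level, geometries and harmonic frequencies: B3LYP-D3(BJ)/def2-SVP, gas phase; both barriers count from the separated molecules. The energy that vibrations keep at absolute zero, the zero-point energy, differs between starting point and saddle point: that difference is added to the electronic barrier. The electronic barrier of this step, 6.0 kcal/mol, becomes 6.9 kcal/mol with zero-point energy: the correction amounts to +0.9 kcal/mol. Among 167 steps of this class the correction runs from +0.5 kcal/mol to +1.2 kcal/mol in four cases of five, with +0.9 kcal/mol as its median; the step told here lies inside that range. On a further step of the class add 0.9 kcal/mol to the electronic barrier and keep a margin of 0.4 kcal/mol: that held in at least four of five counted steps. Here: 6.9 kcal/mol by the sum, 6.9 kcal/mol by the calculation: 0.0 kcal/mol apart, inside the margin.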